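`c1(-c2cnccc2-c2cc(OC)ccc2)cc(F)[c:4](c(F)c1)[O-:9].[CH3:1][Cl:6]`

I have to make O9-C1 and break C1-Cl6 in `c1(-c2cnccc2-c2cc(OC)ccc2)cc(F)[c:4](c(F)c1)[O-:9].[CH3:1][Cl:6]>>c1(-c2cccc(c2)OC)c(-c2cc(F)[c:4](c(c2)F)[O:9][CH3:1])cncc1.[Cl-:6]`. The step is a displacement of halide from an alkyl halide by an aryloxide.

I read the neighbours now. O9 bears the formal negative charge and stands on the ring carbon C4. Fluorine stands on both ring carbons beside C4. That ring is joined to a six-membered nitrogen ring, which also carries a methoxyphenyl ring. None of those outer atoms is drawn as reacting. C1 carries three hydrogens and Cl6. In the product, O9 is bonded to both C4 and C1, C1 keeps its three hydrogens, and Cl6 stands alone as chloride. The drawn negative charge is on O9 on one side and on Cl6 on the other.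

So I have questions. How long are the two bonds at the saddle point? What are their bond orders there? Which partner gives electrons? How high is the barrier?

I take the breaking bond as my reference. The computation finds C1-Cl6 measuring 1.81 Å at the reactant end of the path. The optimised saddle point has lengths of 2.01 Å for O9-C1 and 2.25 Å for C1-Cl6 at the saddle. For the new bond I note O9-C1 measuring 1.44 Å at the path's product end.

Lengths are one measure, and I want bond orders too. Here charges and Wiberg bond orders stem from GFN2-xTB. I read an O9-C1 bond order of 0.34 in the transition structure and a C1-Cl6 bond order of 0.53. The bond from O9 to its ring carbon belongs in this picture as well. I note a C4-O9 bond order of 1.32.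

Now the electrons. The substrate has given up charge at the saddle point, and the chloromethane has taken up charge at the transition state.

One question is left: the height of this step. The source of both energies and geometries is OrbMol v2 (a neural network potential). Barriers start from the partners' complex, as gas-phase free energy (low modes treated after Grimme, 298 K, 1 atm), where nothing else is named. The computation shows a barrier of 17.5 kcal/mol. The path began from one starting conformer. The potential imitates ωB97M-V in def2-TZVPD.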